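A: Start at the reactant end of the path, with every bond still as drawn on the left: `C[S@:9]([CH2:8][C:2](Cl)=[CH2:4])=[N:3]C(=O)c1cccc(Cl)c1>>C[S:9][N:3](C(=O)c1cccc(Cl)c1)[CH2:4][C:2](Cl)=[CH2:8]`.
B: Take me through the left side, atom by atom.
A: S9 has three neighbours: a methyl group, the methylene C8 and N3. C8 is joined to C2, which carries a chlorine and a double bond to the terminal methylene C4. N3 carries a benzoyl group with a chlorine of its own on the ring.
B: Now the right side.
A: S9 has two neighbours, the methyl group and N3. N3 has three: S9, the benzoyl group and C4. C8, C2 and C4 stay joined in that order on both sides, and the chlorine stays on C2. The benzoyl group is drawn alike on both sides.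
B: Give the step its name.
A: As drawn, from left to right, this step is a [2,3] rearrangement of an allyl sulfilimine to an N-allyl sulfenamide.
B: And the bonds, by their labels.
A: C4-N3 forms and C8-S9 breaks. C2-C8 rises to a double bond, and C4-C2 and N3-S9 each drop to a single bond. The atoms N3, S9, C8, C2 and C4 make a chain, and the new bond joins its two ends.
B: Then let us go to the calculation and its terms.
A: The level is B3LYP-D3(BJ)/def2-SVP in the gas phase, the energies are given in electronic energy and a barrier is counted from the minimum at the reactant end of the path, unless something else is named. Also, the bond orders are of Wiberg's kind, in the IAO basis and the charges are IAO charges.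
B: Show me C4-N3 and C8-S9 on the climb.
A: In the calculation, at 26% of the stretch of the path in which the bonds change, the electronic energy at B3LYP-D3(BJ)/def2-SVP in the gas phase is 8.5 kcal/mol above the minimum at the reactant end of the path, with C4-N3 at 2.51 Å (bond order 0.13), C8-S9 at 2.20 Å (0.58).
B: Where does the transition state lie?
A: The transition state lies at 45% of the stretch of the path in which the bonds change. Judged by how far the bond changes have come, the transition state is early.
B: How high is it?
A: The climb comes out as a barrier of 10.6 kcal/mol at B3LYP-D3(BJ)/def2-SVP in the gas phase, in electronic energy, above the minimum at the reactant end of the path. Beside it stands a barrier of 21.4 kcal/mol at ωB97M-V/def2-TZVP//B3LYP-D3(BJ)/def2-SVP in the gas phase, in electronic energy, above the minimum at the reactant end of the path.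
B: Which of the two bonds has come further at the transition state?
A: At the transition state, C4-N3 is less advanced than C8-S9.
B: Do C8-S9 and C4-N3 change together or one after the other?
A: Along the path C8-S9 changes before C4-N3. Along the path the bonds change in one stage. For C8-S9, C8-S9 has made half of its change by 43% of the stretch of the path in which the bonds change. For the new bond, C4-N3 has made half of its change by 62% of that stretch.
B: Once more C4-N3 and C8-S9, at a further point.
A: On the computed path, at 50% of the stretch of the path in which the bonds change, the electronic energy at B3LYP-D3(BJ)/def2-SVP in the gas phase is 10.5 kcal/mol above the minimum at the reactant end of the path, with C4-N3 at 2.22 Å (bond order 0.33), C8-S9 at 2.48 Å (0.35). The point at 50% of that stretch is not the path's end: its energy stands 36.0 kcal/mol above the minimum at the product end of the path. The calculation gives a -25.5 kcal/mol reaction energy at B3LYP-D3(BJ)/def2-SVP in the gas phase, in electronic energy, between the minima at the two ends of the path. The def2-SVP basis is too small for the bonds of oxidised sulfur. On the same geometries the more reliable ωB97M-V/def2-TZVP gives this step a reaction energy of -19.7 kcal/mol.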